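`[CH2:7]=[N+:5]=[N-:4].c1ccc(C[C:6]#[CH:8])nc1`

We start with one change on the board: the group on C7 is a hydrogen in `C=[N+]=[N-]` and an acetyl group in `CC(=O)C=[N+]=[N-]`. The partner in both reactions is `C#CCc1ccccn1`, and we write out the acetyl case in full, with labels on the reacting atoms: `CC(=O)[CH:7]=[N+:5]=[N-:4].c1ccc(C[C:6]#[CH:8])nc1>>CC(=O)[C@H:7]1[N:5]=[N:4][CH:8]=[C:6]1Cc1ccccn1`.

Let us read it from left to right. C7 and N4 are the two ends of the three-atom unit C7, N5, N4. In the partner, C6 and C8 are the two carbons of the triple bond, and C6 carries the methylene group that leads to the six-membered ring. Two bonds form, C7-C6 and N4-C8, and a ring of five atoms closes.

Where does the new group sit? It stands directly on C7, an atom that gains a bond, and two bonds away from N4, the atom that gains the other one. Some questions go up on the board. How high is the barrier in each member? What happens at C7-C6, the new bond on the changed atom? And what happens at N4-C8?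

For the energies, we settle the terms once: energies are given in electronic energy at ωB97M-V/def2-TZVP//B3LYP-D3(BJ)/def2-SVP in the gas phase and a barrier is counted from the separated molecules, unless something else is named. Turning to the barrier, the calculation has it that from the hydrogen member to the acetyl member the barrier in electronic energy above the separated molecules at ωB97M-V/def2-TZVP//B3LYP-D3(BJ)/def2-SVP in the gas phase goes up by 1.2 kcal/mol, from 17.7 kcal/mol to 18.9 kcal/mol.

Next we sketch the two transition states, each with its reacting atoms in a ring of five atoms, and in the acetyl member the carbonyl group on C7 is s-trans. For the progress of the bonds, one term needs fixing: by bond order is meant the Wiberg bond order in the IAO basis, at B3LYP-D3(BJ)/def2-SVP. Where on the path do the two structures stand? The transition state is early in both members.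

We now measure the new bonds on each structure. The hydrogen member has lengths of 2.21 Å for C7-C6 and 2.37 Å for N4-C8 at the transition state of the hydrogen member, and the acetyl member has lengths of 2.23 Å for C7-C6 and 2.21 Å for N4-C8 at the transition state of the acetyl member. The changed atom is C7, and the bond to ask about now is C7-C6. The two members are about the same in the C7-C6 distance and the share of its change in bond order that C7-C6 has made, all at the transition state.

We move along the ring to N4-C8, at the other end of the unit from the acetyl group. N4-C8 at the transition state of the acetyl member, 2.21 Å, is shorter than that bond at the transition state of the hydrogen member, 2.37 Å. How far has this bond come in bond order? The share of its change in bond order that N4-C8 has made at the transition state of the hydrogen member, 22%, is smaller than that at the transition state of the acetyl member, 28%.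

Where does each step end? Both products carry the new ring, with N5 doubly bonded to N4 and C6 doubly bonded to C8, and C7 is now a ring carbon bearing its group. The reaction energy in electronic energy between the separate, relaxed molecules of the two sides at ωB97M-V/def2-TZVP//B3LYP-D3(BJ)/def2-SVP in the gas phase for the acetyl member, -50.2 kcal/mol, is higher than that for the hydrogen member, -56.6 kcal/mol. Another view of the two barriers belongs on the board: the barrier in electronic energy above the separated molecules at B3LYP-D3(BJ)/def2-SVP in the gas phase for the hydrogen member, 13.4 kcal/mol, and that for the acetyl member, 13.0 kcal/mol, are about the same.

Which distance at the transition state goes with the barrier in this pair?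

In this pair the lower barrier in electronic energy above the separated molecules at ωB97M-V/def2-TZVP//B3LYP-D3(BJ)/def2-SVP in the gas phase goes with the longer N4-C8 distance at the transition state.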